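In `C[C:6](C)([S@+:3]([CH2-:9])[c:2]1ccc([N+](=O)[O-])cc1)[CH3:5]>>O=[N+]([O-])c1cc[c:2]([S:3][CH3:9])cc1.C[C:6](C)=[CH2:5]` three bonds are drawn as changing: H5-C9 has to form, while H5-C5 and C6-S3 have to break. Reading the left side, the ylide carbon C9 carries the formal negative charge and is bonded to S3, which carries the formal positive charge. S3 also holds the aryl ring at C2, with a nitro group para to it, and the tert-butyl group at C6. C5 is one of the three methyl carbons of that tert-butyl group, and H5 is one of its hydrogens. So H5 passes from C5 to C9, C6-S3 breaks and C5-C6 rises to a double bond, leaving the sulfide `CSc1ccc([N+](=O)[O-])cc1` and the alkene `C=C(C)C`. The step drawn here, read from left to right, is an alpha',beta elimination of a free sulfonium ylide over five centres, the ylide carbon taking the beta hydrogen, giving an alkene and a sulfide.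

The saddle point of this step and the minima on both sides were optimised at B3LYP-D3(BJ)/def2-SVP; every other level here is a single point on those structures. What height does this saddle point have above the reactant, how far does that height differ from level to level, and what energy separates the two sides of the step?

For what comes next, unless something else is named, an energy here is an electronic energy at B3LYP-D3(BJ)/def2-SVP in the gas phase and a barrier is counted from the reactant at its lowest located minimum. The optimised saddle point presents a barrier of 8.9 kcal/mol above the reactant at its lowest located minimum, in electronic energy at B3LYP-D3(BJ)/def2-SVP in the gas phase. The first of the single points returns a barrier of 9.8 kcal/mol above the reactant at its lowest located minimum, in electronic energy at B3LYP/6-31G(d)//B3LYP-D3(BJ)/def2-SVP in the gas phase. The second presents a barrier of 11.0 kcal/mol above the reactant at its lowest located minimum, in electronic energy at PBE0-D3(BJ)/def2-SVP//B3LYP-D3(BJ)/def2-SVP in the gas phase. The third brings a barrier of 14.5 kcal/mol above the reactant at its lowest located minimum, in electronic energy at PBE0-D3(BJ)/def2-TZVP//B3LYP-D3(BJ)/def2-SVP in the gas phase. The fourth returns a barrier of 14.6 kcal/mol above the reactant at its lowest located minimum, in electronic energy at ωB97X-D/def2-SVP//B3LYP-D3(BJ)/def2-SVP in the gas phase. The fifth and final single point presents a barrier of 16.5 kcal/mol above the reactant at its lowest located minimum, in electronic energy at M06-2X/6-311+G(d,p)//B3LYP-D3(BJ)/def2-SVP in the gas phase.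

Now the two sides of the step, the ylide `[CH2-][S@+](c1ccc([N+](=O)[O-])cc1)C(C)(C)C` against the sulfide and the alkene. The optimised minima give a reaction energy of -34.7 kcal/mol between the separate, relaxed molecules of the two sides, in electronic energy at B3LYP-D3(BJ)/def2-SVP in the gas phase. The single points, in the same sequence, open with a reaction energy of -46.7 kcal/mol between the separate, relaxed molecules of the two sides, in electronic energy at B3LYP/6-31G(d)//B3LYP-D3(BJ)/def2-SVP in the gas phase. The second of them gives a reaction energy of -30.5 kcal/mol between the separate, relaxed molecules of the two sides, in electronic energy at PBE0-D3(BJ)/def2-SVP//B3LYP-D3(BJ)/def2-SVP in the gas phase. The third gives a reaction energy of -28.8 kcal/mol between the separate, relaxed molecules of the two sides, in electronic energy at PBE0-D3(BJ)/def2-TZVP//B3LYP-D3(BJ)/def2-SVP in the gas phase. The fourth gives a reaction energy of -34.8 kcal/mol between the separate, relaxed molecules of the two sides, in electronic energy at ωB97X-D/def2-SVP//B3LYP-D3(BJ)/def2-SVP in the gas phase. The fifth gives a reaction energy of -35.2 kcal/mol between the separate, relaxed molecules of the two sides, in electronic energy at M06-2X/6-311+G(d,p)//B3LYP-D3(BJ)/def2-SVP in the gas phase.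

How far does each single-point barrier stand from the barrier of the optimisation itself? Taking the first single point, from B3LYP-D3(BJ)/def2-SVP to B3LYP/6-31G(d)//B3LYP-D3(BJ)/def2-SVP the barrier, counted from the reactant at its lowest located minimum, moves by 0.9 kcal/mol: the two values count as about the same; both barriers are in electronic energy in the gas phase. For the second, from B3LYP-D3(BJ)/def2-SVP to PBE0-D3(BJ)/def2-SVP//B3LYP-D3(BJ)/def2-SVP the barrier, counted from the reactant at its lowest located minimum, rises by 2.1 kcal/mol; both barriers are in electronic energy in the gas phase. For the third, from B3LYP-D3(BJ)/def2-SVP to PBE0-D3(BJ)/def2-TZVP//B3LYP-D3(BJ)/def2-SVP the barrier, counted from the reactant at its lowest located minimum, rises by 5.6 kcal/mol; both barriers are in electronic energy in the gas phase. For the fourth, from B3LYP-D3(BJ)/def2-SVP to ωB97X-D/def2-SVP//B3LYP-D3(BJ)/def2-SVP the barrier, counted from the reactant at its lowest located minimum, rises by 5.7 kcal/mol; both barriers are in electronic energy in the gas phase. For the fifth, from B3LYP-D3(BJ)/def2-SVP to M06-2X/6-311+G(d,p)//B3LYP-D3(BJ)/def2-SVP the barrier, counted from the reactant at its lowest located minimum, rises by 7.6 kcal/mol; both barriers are in electronic energy in the gas phase.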